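Look first at what the drawings settle: `CCO[C:1]1=[CH:7][CH:3]=[CH:6][C:4](C)(C)[S:5]1` and `COC(=O)C[C:1]1=[CH:7][CH:3]=[CH:6][C:4](C)(C)[S:5]1`. Both are six-membered rings holding one sulfur atom, with two methyl groups on one ring carbon. One thing differs between the two molecules: the group on C1, an ethoxy group in one and a (methoxycarbonyl)methyl group in the other. C1 is bonded to S5, and S5 is bonded to C4, the carbon that carries the two methyl groups.

What has to happen to these rings? The ethoxy member's step is drawn as `CCO[C:1]1=[CH:7][CH:3]=[CH:6][C:4](C)(C)[S:5]1>>CCO[C:1](/[CH:7]=[CH:3]\[CH:6]=[C:4](C)C)=[S:5]`, and the other member's drawing differs only in the group on C1. S5-C4 breaks, S5-C1 rises to a double bond, and the ring opens to a chain. C4-C6 and C3-C7 each rise to a double bond, while C6-C3 and C7-C1 each drop to a single bond. The varied group sits on C1, next to S5 and one atom away from the bond that breaks.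

From the structures alone, what could this change do to the barrier? The forecaster reasoned that the oxygen on C1 would push a lone pair into the developing double bond to S5. It thought the (methoxycarbonyl)methyl group would act nearly as a plain alkyl chain and would offer only weak help. It judged the rest of the ring to play the same part in both members. The forecaster expected the ethoxy member to have the lower barrier, and it guessed a definite gap between the two.

On the barriers, the level is ωB97M-V/def2-TZVP//B3LYP-D3(BJ)/def2-SVP in the gas phase and the energies are given in electronic energy, unless something else is named; a barrier is counted from the reactant at its lowest located minimum. The blind forecast that the ethoxy member would have the lower barrier holds: the barrier in electronic energy above the reactant at its lowest located minimum at ωB97M-V/def2-TZVP//B3LYP-D3(BJ)/def2-SVP in the gas phase for the ethoxy member, 25.4 kcal/mol, is lower than that for the (methoxycarbonyl)methyl member, 32.8 kcal/mol. For the size of the gap, the blind forecast of 3.0 kcal/mol for the gap by which the ethoxy member would lie below the other, both barriers taken in electronic energy above the reactant at its lowest located minimum at ωB97M-V/def2-TZVP//B3LYP-D3(BJ)/def2-SVP in the gas phase, came out 4.4 kcal/mol too small. Stated from one member to the other, the barrier in electronic energy above the reactant at its lowest located minimum at ωB97M-V/def2-TZVP//B3LYP-D3(BJ)/def2-SVP in the gas phase of the (methoxycarbonyl)methyl member lies 7.4 kcal/mol above that of the ethoxy member.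

Does the order of the barriers hang on the method? The method of the geometries gives its own pair: the barrier in electronic energy above the reactant at its lowest located minimum at B3LYP-D3(BJ)/def2-SVP in the gas phase for the ethoxy member, 16.4 kcal/mol, is lower than that for the (methoxycarbonyl)methyl member, 24.8 kcal/mol.

Now the transition states themselves, and what has to be known about each. By bond order is meant the Wiberg bond order in the IAO basis, by charge the IAO charge, at B3LYP-D3(BJ)/def2-SVP. How far along the path does each stand? The transition state is late in both members. Where does each step end? The reaction energy in electronic energy between the reactant and the product, each at its lowest located minimum at ωB97M-V/def2-TZVP//B3LYP-D3(BJ)/def2-SVP in the gas phase for the (methoxycarbonyl)methyl member, 20.2 kcal/mol, is higher than that for the ethoxy member, 5.5 kcal/mol.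

Next come the two atoms that part. C4 carries the methyl groups in both members, and its charge is the one to check: the charge on C4 at the transition state of the ethoxy member, 0.13 e, and that at the transition state of the (methoxycarbonyl)methyl member, 0.13 e, are about the same. S5 is the atom bonded to C1, where the group was changed: the charge on S5 at the transition state of the (methoxycarbonyl)methyl member, -0.09 e, is more positive than that at the transition state of the ethoxy member, -0.15 e. Does the charge on S5 go along with the barrier here?

In this pair the lower barrier in electronic energy above the reactant at its lowest located minimum at ωB97M-V/def2-TZVP//B3LYP-D3(BJ)/def2-SVP in the gas phase goes with the more negative charge on S5 at the transition state.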